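The bonds to be made in `CCc1cccc([C:7]#[N+:2][S-:4])c1.Cl[C:5]#[CH:9]>>CCc1cccc(-[c:7]2[n:2][s:4][cH:9][c:5]2Cl)c1` are C7-C5 and S4-C9, and nothing has to break outright: every pair of atoms bonded on the left is still bonded on the right.

As drawn, from left to right, this step is a 1,3-dipolar cycloaddition of a nitrile sulfide to an alkyne.

On the left stands the nitrile sulfide `CCc1cccc([C:7]#[N+:2][S-:4])c1`, a three-atom chain of C7, N2 and S4 attached to a benzene ring that also carries an ethyl group meta to the chain. C7 is the carbon end of the chain and bears that aryl group, N2 has a formal positive charge and S4 a formal negative charge. Its partner is chloroacetylene, `[CH:9]#[C:5]Cl`, an alkyne in which C5 bears the chlorine and C9 bears the hydrogen.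

The right side is one molecule, `CCc1cccc(-[c:7]2[n:2][s:4][cH:9][c:5]2Cl)c1`, an isothiazole: a five-membered ring with sulfur and nitrogen side by side. The new bond C7-C5 puts the aryl-bearing carbon beside the chlorine-bearing carbon, and the new bond S4-C9 ties the sulfur to the hydrogen-bearing carbon. With the ring drawn in alternating single and double bonds, C7-N2 drops from a triple to a double bond, and C5-C9 drops from a triple to a double bond. The formal charges on N2 and S4 are gone in the neutral ring.

The class is one in which two molecules become one; everything here is at B3LYP-D3(BJ)/def2-SVP in the gas phase, the geometries and harmonic frequencies too; a reaction energy here is the product side's energy less the reactant side's, taken between the separate, relaxed molecules of the two sides; 298.15 K, every species an ideal gas at 1 atm. The electronic reaction energy of this step, -83.4 kcal/mol, becomes -67.1 kcal/mol in free energy: the correction amounts to +16.3 kcal/mol. The entropy term alone comes to +13.9 kcal/mol: the product is one molecule where two moved and turned freely, and that motion is now vibration; the rest of the correction, +2.4 kcal/mol, is zero-point energy and thermal enthalpy. Taking every class together, over 22,021 computed steps in which two molecules become one, none larger than 28 non-hydrogen atoms, +18.1 kcal/mol is the median correction, and from +16.1 kcal/mol to +19.7 kcal/mol lie four in five; where no class is known, add 18.1 kcal/mol to the electronic reaction energy and keep a margin of 2.0 kcal/mol. The margin is too narrow for some kinds of joining, though, whose correction is only about 15 kcal/mol. The 396 steps counted for this class have their median correction at +17.4 kcal/mol, and four in five of the corrections lie between +15.9 kcal/mol and +19.4 kcal/mol; this step's own correction lies inside that range. For a further step of the class: add 17.4 kcal/mol to its electronic reaction energy to obtain the one in free energy; margin 2.0 kcal/mol, that range's farthest reach from its median; the margins told here describe the correction's spread, not the reaction energy's accuracy. Worked on this step, the rule by the count of molecules gives -65.3 kcal/mol; computed: -67.1 kcal/mol; 1.8 kcal/mol apart, inside the count's margin of 2.0 kcal/mol. By the class's median, -83.4 kcal/mol plus 17.4 kcal/mol, the estimate for this step is -66.0 kcal/mol: a gap of 1.1 kcal/mol to the computed -67.1 kcal/mol, inside the class's margin of 2.0 kcal/mol; here the class's rule comes nearer.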